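`[CuH:1]<-1(<-[CH:4](=[CH2:3]1)CN1CCN(CC1)c1c(cccc1NC(c1ccc(Br)o1)=O)C)<-[C]1N(CCN1c1c(cc(C)cc1C)C)c1c(cc(C)cc1C)C`

The organic partner is an alkene, held side-on on Cu1 through its end carbon C3 and its inner carbon C4, and your question was which of these two carbons receives the hydride H1. Here is the step: `[CuH:1]<-1(<-[CH:4](=[CH2:3]1)CN1CCN(CC1)c1c(cccc1NC(c1ccc(Br)o1)=O)C)<-[C]1N(CCN1c1c(cc(C)cc1C)C)c1c(cc(C)cc1C)C>>[Cu:1]([CH2:3][CH2:4]CN1CCN(CC1)c1c(cccc1C)NC(=O)c1oc(Br)cc1)<-[C]1N(CCN1c1c(C)cc(C)cc1C)c1c(C)cc(C)cc1C`

What happens here is the shift of a hydride from copper to the inner carbon of a bound alkene.

Beside the alkene, Cu1 carries H1 directly. In the starting complex Cu1 holds a dimesityl imidazolidinylidene carbene. C4 bears a methylene link to a saturated ring with two nitrogens; the other nitrogen of that ring carries an aromatic ring with a methyl group and an amide, and the amide ends in an oxygen-containing aromatic ring with a bromine on it. As drawn, C4-H1 forms, and Cu1-H1 and Cu1-C4 break. In the final form of the drawing, Cu1 is bonded to C3 alone, and C4 holds the former H1 and the chain.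

Two questions stay open on paper. Which way round does the hydride add across the alkene? The direction of addition was fixed by the drawing and not chosen by the calculation, and the direction that puts Cu1 on C4 is not covered here. Does the hydride go for some other group of the molecule before the alkene? Whether the hydride would take another group of the molecule first was not examined.

The neural network potential OrbMol v2 produced both energies and geometries; the potential was trained to reproduce ωB97M-V/def2-TZVPD, and geometries and energies carry a correction from a small network, which learned at that level from related steps but from none that leave copper on the end carbon.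

The complex was computed as a singlet at all three points. Now follow the atoms around the moving hydrogen. Cu1-H1 is 1.57 Å in the starting form and 1.61 Å at the top of the barrier. Cu1-C4 goes from 2.04 Å in the starting form to 2.02 Å at the top of the barrier. C4-H1 reads 1.61 Å at the top of the barrier. The alkene carbons take part as well: C4-C3 goes from 1.38 Å in the starting form to 1.45 Å at the top of the barrier. No bond lengths are given for the end, as too few were checked.

That leaves the energies.

The scale is gas-phase electronic energy, from the starting form.

The path passes over a saddle point 14.2 kcal/mol above the start.

The barrier comes from a single initial conformer.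

The end lies 17.3 kcal/mol below the start. The electronic energies include no zero-point energy, and a hydrogen moves in this step.

The earlier and later steps of the cycle were left out.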